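The two molecules are `CC(C)[O-:4]` and `COC[CH2:8][Br:3]`. In the first, O4 carries the formal negative charge and sits on a carbon that bears two methyl groups. In the second, C8 is a methylene carbon bonded to Br3 on one side and to another methylene on the other; that neighbouring methylene is joined to a methoxy oxygen. So the reacting carbon has two hydrogens, one carbon neighbour and the bromine.

The products are `COC[CH2:8][O:4]C(C)C` and `[Br-:3]`. Reading the two sides against each other, two bonds change. O4-C8 forms, which joins the isopropoxy group to the chain. C8-Br3 breaks, and the bromine takes the negative charge with it. Nothing else in the drawn skeletons is altered.

That leaves several things open. Does the path run through one stage or through two? Where on it does the transition state lie? How high is the barrier? How do the two distances at C8 stand at the top, and how near the product end?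

The shape of the path comes ahead of any number: along the path the bonds change in one stage.

To follow the bonds, a measure is needed, and bond orders are Wiberg bond orders in the IAO basis and charges are IAO charges. For the energies a convention is needed as well: energies are given in electronic energy at B3LYP-D3(BJ)/ma-def2-SVP (with p functions on hydrogen) in a conductor-like polarizable continuum model of acetonitrile, unless something else is named, and a barrier is counted from the complex of the two partners; the geometries were optimised in that medium too.

Where is the top? In the calculation, the transition state lies at 28% of the stretch of the path in which the bonds change. What matters in the molecule there is C8, held between the incoming oxygen and the departing bromine: 28% into the stretch of the path in which the bonds change, the electronic energy at B3LYP-D3(BJ)/ma-def2-SVP (with p functions on hydrogen) in a conductor-like polarizable continuum model of acetonitrile stands at 7.9 kcal/mol above the complex of the two partners; O4-C8 is 2.34 Å long (bond order 0.23), C8-Br3 is 2.30 Å long (0.62). On the position of this saddle point, judged by how far the bond changes have come, the transition state is early.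

How high is the climb to this point? The optimised structures yield a barrier in electronic energy above the complex of the two partners at B3LYP-D3(BJ)/ma-def2-SVP (with p functions on hydrogen) in a conductor-like polarizable continuum model of acetonitrile that comes to 7.9 kcal/mol. A second functional, applied to the same geometries, returns a barrier in electronic energy above the complex of the two partners at ωB97M-V/def2-TZVP//B3LYP-D3(BJ)/ma-def2-SVP (with p functions on hydrogen) in a conductor-like polarizable continuum model of acetonitrile that comes to 9.9 kcal/mol.

How does each bond move through its own change? Each has a midpoint on the path. For the new bond, O4-C8 reaches half of its change at 52% of the stretch of the path in which the bonds change. For the bond to bromine, C8-Br3 reaches half of its change at 39% of that stretch.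

What remains is the product end. The things to look at there are again the two contacts at C8, the oxygen now belonging to an ether and the bromine on its way to a free anion, and the energy relative to the starting complex. Computed close to the end of the stretch, 95% into the stretch of the path in which the bonds change, the electronic energy at B3LYP-D3(BJ)/ma-def2-SVP (with p functions on hydrogen) in a conductor-like polarizable continuum model of acetonitrile stands at 29.6 kcal/mol below the complex of the two partners; O4-C8 is 1.58 Å long (bond order 0.87), C8-Br3 is 2.90 Å long (0.04).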